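`C1CC1[N+:4](=[CH2:5])[O-:7].C[C:3](C)=[CH:2]C(F)(F)F`

What does exchanging the ethyl group on N4 of a nitrone for a cyclopropyl group do to the barrier of its cycloaddition onto a trifluoromethyl alkene, and what do the transition states show?

The reaction of the cyclopropyl member is drawn as `C1CC1[N+:4](=[CH2:5])[O-:7].C[C:3](C)=[CH:2]C(F)(F)F>>C[C:3]1(C)[O:7][N:4](C2CC2)[CH2:5][C@H:2]1C(F)(F)F`. The cyclopropyl ring stands on N4; in the ethyl member, with `[CH2:5]=[N+:4]([O-:7])CC` as the nitrone, an ethyl group stands there and all else is alike. N4 is bonded to the methylene end C5 and to the oxygen O7, C2 carries the trifluoromethyl group, and C3 carries two methyl groups. The bonds C5-C2 and O7-C3 form, C5-N4 drops to a single bond, and C2-C3 drops to a single bond. The product holds a five-membered ring. N4 takes part in neither new bond. The changed group sits on the atom next to C5 and O7, each of which gains a bond.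

From the structures the forecaster reasoned that this group would act on the barrier only indirectly. It reasoned that a cyclopropyl ring would feed density into the nitrone and make it a slightly better partner for the alkene. Induction from the ring carbons was thought to blunt part of that gain. A ring carbon on N4 should also take up slightly more room than an ethyl carbon. The forecaster expected the two barriers to land very close, with the cyclopropyl member a touch lower.

Unless something else is named, an energy here is an electronic energy at ωB97M-V/def2-TZVP on geometries from B3LYP-D3(BJ)/def2-SVP in the gas phase and a barrier is counted from the separated molecules. The blind forecast that the two barriers would come out about the same does not hold: the barrier in electronic energy above the separated molecules at ωB97M-V/def2-TZVP//B3LYP-D3(BJ)/def2-SVP in the gas phase for the cyclopropyl member, 10.0 kcal/mol, is higher than that for the ethyl member, 8.6 kcal/mol. As for the size of the gap, the blind forecast of 0.5 kcal/mol for the gap between the two barriers in electronic energy above the separated molecules at ωB97M-V/def2-TZVP//B3LYP-D3(BJ)/def2-SVP in the gas phase came out 0.9 kcal/mol too small. For the exchange on N4, the barrier in electronic energy above the separated molecules at ωB97M-V/def2-TZVP//B3LYP-D3(BJ)/def2-SVP in the gas phase of the cyclopropyl member lies 1.4 kcal/mol above that of the ethyl member.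

Now to the transition states. In both members the reacting atoms form a ring of five atoms, endo in shape. The bonds to ask about are those at the two ends of the nitrone, C5-C2 and O7-C3. The charges are IAO charges and the bond orders are of Wiberg's kind, in the IAO basis, at B3LYP-D3(BJ)/def2-SVP. Of these two forming bonds, C5-C2 and O7-C3 are about equally far along at the transition state of the ethyl member. Held side by side, the two members are about the same in the mean share of their change in bond order that the two forming bonds have made, the charge on C5, the charge on O7, the charge on C2, the charge on C3 and the synchronicity, all at the transition state.

At the end of the path stand the two products, `CC1(C)ON(C2CC2)C[C@H]1C(F)(F)F` and `CCN1C[C@@H](C(F)(F)F)C(C)(C)O1`; the reaction energy in electronic energy between the separate, relaxed molecules of the two sides at ωB97M-V/def2-TZVP//B3LYP-D3(BJ)/def2-SVP in the gas phase for the ethyl member, -37.5 kcal/mol, and that for the cyclopropyl member, -36.8 kcal/mol, are about the same. Finally, the barrier in electronic energy above the separated molecules at B3LYP-D3(BJ)/def2-SVP in the gas phase for the ethyl member, 2.3 kcal/mol, is lower than that for the cyclopropyl member, 3.9 kcal/mol.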